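Notes to self, groups at the reacting atoms as drawn: `COC(=O)[N-:2][N+:8](C)=[CH2:6].C[Se][CH:7]=[CH2:4]>>COC(=O)[N:2]1[N:8](C)[CH2:6][C@@H:7]([Se]C)[CH2:4]1`. On the left, N2 is formally negative, carries the methoxycarbonyl group and is bonded to N8. N8 is formally positive, carries a methyl group and has a double bond to C6, a methylene end. The other molecule on the left is a small alkene: C7 bears one hydrogen and the methylseleno group, attached through selenium, and C4 is a methylene end, double-bonded to C7.

The step drawn here, read from left to right, is a 1,3-dipolar cycloaddition of an azomethine imine to an alkene.

The right side holds one molecule, a neutral five-membered ring made of N2, N8, C6, C7 and C4, with the two nitrogens still bonded to each other. Two bonds form. C6-C7 joins the methylene end of the charged molecule to the selenium-bearing carbon, and N2-C4 joins the negative nitrogen to the methylene end of the alkene. C6-N8 drops to a single bond, and C7-C4 drops to a single bond. The formal charges on N2 and N8 are gone on the right. C7 is drawn as a stereocentre with one defined configuration.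

Only the level of the energy changes: the geometries are those of B3LYP-D3(BJ)/def2-SVP; a reaction energy is the difference between the separate, relaxed molecules of the two sides; the comparison is of electronic energies in the gas phase. From B3LYP-D3(BJ)/def2-SVP to ωB97M-V/def2-TZVP this step's reaction energy goes from -48.3 kcal/mol to -50.7 kcal/mol: the reaction energy shifts by -2.4 kcal/mol. Within the class, over 238 counted steps, the shift has a median of -1.9 kcal/mol, eight of ten from -2.9 kcal/mol to -0.7 kcal/mol; this step is among those counted and lies inside that span. On a further step of the class, the estimate of the reaction energy at ωB97M-V/def2-TZVP is the value at B3LYP-D3(BJ)/def2-SVP less 1.9 kcal/mol, allowing 1.2 kcal/mol, that span's farthest reach from its median; it is the shift's spread that the margin measures: how near either level comes to the true value is another matter. For this step the rule yields -48.3 kcal/mol less 1.9 kcal/mol, that is -50.2 kcal/mol; at ωB97M-V/def2-TZVP the calculation gives -50.7 kcal/mol; 0.5 kcal/mol apart, inside the margin.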